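Which bonds have to be made and broken in `CCOC(=O)c1ccc([N:9]2[CH2:7][C:1]2(C#N)C#N)cc1>>CCOC(=O)c1ccc([N+:9](=[CH2:7])[C-:1](C#N)C#N)cc1`? Read from the drawing, C1-C7 breaks, and the drawing shows no new bond between atoms that were apart. The reactant holds a three-membered ring. N9, C7 and C1 make up that ring; C1 carries two cyano groups, C7 is a methylene end, and N9 carries a benzene ring with an ethyl ester group in the para position. On the right, N9-C7 rises to a double bond, N9 bears a formal positive charge and C1 a formal negative one, and the nitrogen is still bonded to both carbons. The step drawn here, read from left to right, is a ring opening of an aziridine to an azomethine ylide.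

What has to be known before a barrier can mean anything? The structures come with a level attached: the saddle point and the minima on both sides were optimised at B3LYP-D3(BJ)/def2-SVP, and each other level here is a single point on those structures. Two questions stay open. How high is the saddle point above the reactant, and what happens to that figure when the level changes? Unless something else is named, an energy here is an electronic energy at B3LYP-D3(BJ)/def2-SVP in the gas phase, and a barrier is counted from the reactant at its lowest located minimum.

Take the second question ahead of the first. A barrier is only ever a barrier at some level. Start with B3LYP/def2-SVP, which shares its basis set with the geometry's own level. In electronic energy in the gas phase, the change from B3LYP-D3(BJ)/def2-SVP to B3LYP/def2-SVP//B3LYP-D3(BJ)/def2-SVP moves the barrier, counted from the reactant at its lowest located minimum, by 0.4 kcal/mol, which counts as about the same. Two more changes of level remain. What does each do to this saddle point? For the first of them, in electronic energy in the gas phase, the change from B3LYP-D3(BJ)/def2-SVP to M06-2X/def2-TZVP//B3LYP-D3(BJ)/def2-SVP raises the barrier, counted from the reactant at its lowest located minimum, by 8.3 kcal/mol. For the other, in electronic energy in the gas phase, the change from B3LYP-D3(BJ)/def2-SVP to ωB97X-D/def2-TZVP//B3LYP-D3(BJ)/def2-SVP raises the barrier, counted from the reactant at its lowest located minimum, by 6.6 kcal/mol.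

Those are differences, and a sceptic still wants the figures behind them. What does the climb from the reactant to the saddle point come to at each level? With the saddle point and the minima on both sides kept as optimised at B3LYP-D3(BJ)/def2-SVP, the barrier in electronic energy above the reactant at its lowest located minimum in the gas phase comes to 24.6 kcal/mol at B3LYP-D3(BJ)/def2-SVP, 24.3 kcal/mol at B3LYP/def2-SVP, 32.9 kcal/mol at M06-2X/def2-TZVP and 31.2 kcal/mol at ωB97X-D/def2-TZVP.

One question is left: where do the two ends of the step lie relative to each other? The balance between the ring and the open form comes to a -0.3 kcal/mol reaction energy in electronic energy between the separate, relaxed molecules of the two sides at B3LYP-D3(BJ)/def2-SVP in the gas phase. Beside it stands a 0.7 kcal/mol reaction energy in electronic energy between the separate, relaxed molecules of the two sides at B3LYP/def2-SVP//B3LYP-D3(BJ)/def2-SVP in the gas phase. Next comes a 7.1 kcal/mol reaction energy in electronic energy between the separate, relaxed molecules of the two sides at M06-2X/def2-TZVP//B3LYP-D3(BJ)/def2-SVP in the gas phase. The remaining level gives a 6.0 kcal/mol reaction energy in electronic energy between the separate, relaxed molecules of the two sides at ωB97X-D/def2-TZVP//B3LYP-D3(BJ)/def2-SVP in the gas phase.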